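What does this step cost in energy, and what does its transition state look like?

Let us begin with what the forecaster could see, and what not. It saw the drawn structures and the bonds that change, and it saw no number from the calculation. You can stand in the same place, with the step in front of you: `C/[N:1]=[CH:8]/[CH:3]=[C:2](/c1cccc(C#N)c1)[CH3:6]>>C[NH:1]/[CH:8]=[CH:3]\[C:2](c1cccc(C#N)c1)=[CH2:6]`.

The step drawn here, read from left to right, is a [1,5] sigmatropic shift of hydrogen from a methyl group, cis to the imine carbon and facing the lone pair of nitrogen, to the nitrogen of a 1-azadiene, giving a dienamine.

Read the left side atom by atom. H6 is bonded to C6, a methyl carbon, and C6 is bonded to C2. C2 carries an aryl ring with a cyano group and is double-bonded to C3. C3 is joined to C8, C8 is double-bonded to N1, and N1 carries a methyl group. On the right side, the former H6 is bonded to N1, and C6 has become a methylene end. C2 still carries the aryl ring, and N1 still carries its methyl group. Across the arrow, H6-C6 breaks and H6-N1 forms. In the drawing, C6-C2 rises to a double bond and C3-C8 rises to a double bond. C2-C3 drops to a single bond, and C8-N1 drops to a single bond.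

From this drawing alone, the forecaster reasoned toward a barrier. It pictured H6, C6, C2, C3, C8 and N1 as one closed cyclic array at the transition state. The forecaster reasoned that the cost would come from sharing H6 between two heavy atoms while the backbone bends into that array. It argued that nitrogen at the end of the chain should ease the step, since nitrogen should accept hydrogen better than a terminal carbon. The forecaster thought the aryl group on C2 should trim the barrier a little further. It reasoned that the cyano group should stabilise a slightly polarised transition state.

The forecaster then turned to the geometry. It expected H6 to stand roughly midway between C6 and N1. It also expected the bond to the more electronegative nitrogen to be somewhat the shorter of the two. The forecaster assumed a concerted step close to thermoneutral, and it concluded that the transition state should lie near the middle of the path.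

Now to the calculation: what follows is electronic energy at ωB97M-V/def2-TZVP on geometries from B3LYP-D3(BJ)/def2-SVP in the gas phase, with each barrier counted from the minimum at the reactant end of the path, wherever nothing else is named. How high is the climb? The calculation gives a barrier that comes to 27.5 kcal/mol in electronic energy above the minimum at the reactant end of the path at ωB97M-V/def2-TZVP//B3LYP-D3(BJ)/def2-SVP in the gas phase. The blind forecast of 32.0 kcal/mol for the barrier in electronic energy above the minimum at the reactant end of the path at ωB97M-V/def2-TZVP//B3LYP-D3(BJ)/def2-SVP in the gas phase turned out 4.5 kcal/mol too high. Between the two ends of the step there is also a 1.7 kcal/mol reaction energy in electronic energy between the minima at the two ends of the path at ωB97M-V/def2-TZVP//B3LYP-D3(BJ)/def2-SVP in the gas phase.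

Next, look at the saddle point itself, which has a single imaginary frequency of 1800i cm-1. Of the stretching of the two forming and breaking bonds in the imaginary mode, H6-N1 makes up 51%, and the remainder belongs to the carbon side: of the stretching of the two forming and breaking bonds in the imaginary mode, H6-C6 makes up 49%.

What about the distances around the moving atom? Take the bond being broken, with an H6-C6 distance of 1.10 Å at the reactant end of the path and an H6-C6 distance of 1.40 Å at the transition state. The forecast of 1.40 Å for H6-C6 turned out exactly right, which counts as a hit. On the nitrogen side, the optimised structures have an H6-N1 distance of 1.31 Å and an H6-N1 distance of 1.02 Å at the product end of the path. The blind forecast of 1.30 Å for H6-N1 at the transition state turned out 0.01 Å too short, which counts as a hit.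

And how far have the bonds come? By bond order is meant the Wiberg bond order in the IAO basis, by charge the IAO charge, at B3LYP-D3(BJ)/def2-SVP. The two bonds to the moving atom stand at an H6-N1 bond order of 0.45 at the transition state and an H6-C6 bond order of 0.44. H6-N1 has covered 49% of the way to its product bond order, and H6-C6 has covered 53% of the way to its product bond order. The two forming and breaking bonds have made 51% of their change in bond order on average. Along the backbone, the same structure has a C6-C2 bond order of 1.30 and a C3-C8 bond order of 1.33. Beside them stand a C2-C3 bond order of 1.43 and a C8-N1 bond order of 1.55.

The charges can be read in pairs, each atom at both points. The moving atom carries 0.17 e on H6 at the reactant end of the path and 0.22 e on H6 at the transition state. The carbon it leaves has -0.41 e on C6 at the reactant end of the path and -0.47 e on C6 at the transition state. The nitrogen that receives it has -0.26 e on N1 at the reactant end of the path and -0.26 e on N1 at the transition state.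

Two last facts complete the look of the transition state. Its structure has a synchronicity of 0.96 at the transition state, and H6-C6 and H6-N1 are about equally far along at the transition state. Seen along its whole length, the path has a single stage. As for where the transition state lies on that path, the blind forecast that the transition state would be central holds: the transition state is central.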